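`CC(C)/[CH:5]=[S+:3]/[O-:2].C[C:7]#[C:6]Br>>CC(C)[C@@H:5]1[S:3][O:2][C:7](C)=[C:6]1Br`

`Cc1ccc(/[CH:5]=[S+:3]/[O-:2])cc1.C[C:7]#[C:6]Br>>Cc1ccc([C@@H:5]2[S:3][O:2][C:7](C)=[C:6]2Br)cc1`

Read from left to right, both reactions drawn here are of one class: each is a 1,3-dipolar cycloaddition of a sulfine (a thiocarbonyl oxide) to an alkyne.

What stays the same in the isopropyl member and the 4-methylphenyl member: the alkyne, the sulfine core and the bond changes. The alkyne is a propyne with bromine on C6 and a methyl group on C7, and C6-C7 is its triple bond. The sulfine has C5 double-bonded to S3, and S3 carries O2; as drawn, S3 has the formal positive charge and O2 the formal negative one. C5 also bears one hydrogen. Two bonds form: C5-C6 and O2-C7. No bond breaks as drawn. C5-S3 drops to a single bond, and C6-C7 is a double bond in the product. The one change between the members is the group on C5: an isopropyl group in the isopropyl member, a 4-methylphenyl group in the 4-methylphenyl member. C5 is a reacting atom that gains a bond, and the varied group sits directly on it. Each product is a neutral five-membered ring, running C5, S3, O2, C7, C6. Bromine stays on C6 and the methyl group on C7. C5 is a stereocentre holding the varied group and one hydrogen, with one configuration drawn.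

For either member a barrier is the height above the separated molecules; each structure is the one optimised at B3LYP-D3(BJ)/def2-SVP, whatever the level of its energy; a gap is called only where it is larger than 1.0 kcal/mol; electronic energy and the gas phase hold for every barrier here.

The barriers at B3LYP-D3(BJ)/def2-SVP are 9.5 kcal/mol for the isopropyl member and 8.5 kcal/mol for the 4-methylphenyl member: 1.0 kcal/mol apart, and so too close to call.

The isopropyl member comes to a barrier of 17.2 kcal/mol at B3LYP-D3(BJ)/def2-TZVP, the 4-methylphenyl member to one of 15.4 kcal/mol; between the two lies a gap of 1.8 kcal/mol, the 4-methylphenyl member being the lower.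

The change from B3LYP-D3(BJ)/def2-SVP to B3LYP-D3(BJ)/def2-TZVP moves the isopropyl member's barrier by +7.7 kcal/mol and the 4-methylphenyl member's by +6.9 kcal/mol: the gap (the 4-methylphenyl member's barrier less the isopropyl member's) goes from -1.0 kcal/mol to -1.8 kcal/mol and so moves by 0.8 kcal/mol.

With 562 pairs of 457 reactions of this class counted, barriers move by 8.1 kcal/mol in the median, gaps by 0.6 kcal/mol, each taken without its sign; in eight of ten pairs the gap moves by 1.0 kcal/mol at most; where the gap is called at B3LYP-D3(BJ)/def2-SVP, in 276 pairs, the order holds at B3LYP-D3(BJ)/def2-TZVP in 217, turns in none and is too close to call in 59; the count holds this pair too.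

If a further pair of this class is in question, the gap at B3LYP-D3(BJ)/def2-SVP stands for the gap at B3LYP-D3(BJ)/def2-TZVP, give or take 1.0 kcal/mol in eight cases of ten; a barrier by itself moves by 8.1 kcal/mol in the median, at least twice as far as a gap (0.6 kcal/mol); how true either level is lies outside these numbers.

This pair's gap moves by 0.8 kcal/mol, within the 1.0 kcal/mol that eight of ten keep; and an order that cannot be called at B3LYP-D3(BJ)/def2-SVP is called at B3LYP-D3(BJ)/def2-TZVP: the lower barrier is the 4-methylphenyl member's.

How often such an estimate holds was counted on some computed cases of the class; for further cases it may hold less often.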